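The two starting structures are the four-carbon diene `[CH2:7]=[CH:2][CH:10]=[CH2:1]`, whose methylene ends are C7 and C1, and the fluorinated quinone `O=C1C=CC(=O)C(F)=C1`. The six-membered ring of the quinone holds two carbonyl groups and, between them on either side, two carbon-carbon double bonds. In one of these, written `O=C1C=CC(=O)[CH:4]=[C:6]1F`, C6 bears the fluorine atom and C4 a hydrogen atom. In the other, written `O=C1C=C(F)C(=O)[CH:9]=[CH:5]1`, C5 and C9 each bear a hydrogen atom. Every one of these four carbons stands next to a carbonyl carbon.

The fork lies in the choice of double bond and in the shape of the approach. On paths 3 and 4 the diene adds to the fluorinated double bond: C7-C6 forms, C1-C4 forms, and the product carries fluorine on a ring-fusion carbon, as in `[CH2:7]=[CH:2][CH:10]=[CH2:1].O=C1C=CC(=O)[CH:4]=[C:6]1F>>O=C1C=CC(=O)[C@@H:4]2[CH2:1][CH:10]=[CH:2][CH2:7][C@:6]12F`. On paths 1 and 2 it adds to the double bond without fluorine: C7-C5 forms, C1-C9 forms, and the fluorine stays on the remaining double bond of the quinone ring, as in `[CH2:7]=[CH:2][CH:10]=[CH2:1].O=C1C=C(F)C(=O)[CH:9]=[CH:5]1>>O=C1C=C(F)C(=O)[C@H:9]2[CH2:1][CH:10]=[CH:2][CH2:7][C@@H:5]12`. On each path C2-C10 rises to a double bond, while C2-C7, C1-C10 and the attacked quinone bond (C4-C6 or C5-C9) drop to single bonds, and the reacting atoms form a ring of six atoms at the transition state. Paths 1 and 3 are endo, paths 2 and 4 are exo.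

The forecaster reasoned that the lone pairs of fluorine would push electron density back into the double bond at C6 and blunt its appetite for the diene. It reasoned further that the diene end would have to build a fully substituted carbon at C6 beside the fluorine. Both effects were expected to raise the barriers of paths 3 and 4 above those of paths 1 and 2, by a margin that should exceed the gap between endo and exo. Within each pair, the forecaster thought that the endo approach would profit from a stabilising overlap between the diene and the carbonyl carbons, and that endo would therefore have the lower barrier on both double bonds.

A convention for the energies comes before any of them: unless something else is named, an energy here is an electronic energy at ωB97M-V/def2-TZVP on geometries from B3LYP-D3(BJ)/def2-SVP in the gas phase, and a barrier is counted from the separated molecules. On the sequence of the four barriers, the blind forecast that the barriers would rise in the order path 1, path 2, path 3 and path 4 holds as far as the calculation tells them apart: in rising order of the barrier in electronic energy above the separated molecules at ωB97M-V/def2-TZVP//B3LYP-D3(BJ)/def2-SVP in the gas phase: path 1, 12.6 kcal/mol; path 3, 15.2 kcal/mol, and path 2, 15.5 kcal/mol, about the same; path 4, 17.4 kcal/mol. Across the four paths the calculation finds a range of 4.8 kcal/mol between the lowest and the highest value of the barrier in electronic energy above the separated molecules at ωB97M-V/def2-TZVP//B3LYP-D3(BJ)/def2-SVP in the gas phase in the series.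

The next question is how far the new bonds have come at each saddle point, and here bond orders are Wiberg bond orders in the IAO basis, at B3LYP-D3(BJ)/def2-SVP. For the exo path on the fluorinated double bond, C7-C6 stands at 33% of its change in bond order at the transition state of path 4, and C1-C4 stands at 36% of its change in bond order. On the exo path at the other double bond, at the transition state of path 2, C7-C5 and C1-C9 are about equally far along. The endo path at C6 and C4 has a synchronicity of 0.88 at the transition state of path 3, and the endo path at C5 and C9 has a synchronicity of 0.92 at the transition state of path 1. As for the place of the saddle points, the transition state is early in all four paths.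

The products of the two double bonds can be set side by side as well, in rising order of the reaction energy in electronic energy between the separate, relaxed molecules of the two sides at ωB97M-V/def2-TZVP//B3LYP-D3(BJ)/def2-SVP in the gas phase: path 3, -46.2 kcal/mol, and path 4, -46.2 kcal/mol, and path 1, -45.3 kcal/mol, and path 2, -45.3 kcal/mol, about the same.

There remains the comparison of the two endo paths, which differ in the double bond attacked. In the calculation, the barrier in electronic energy above the separated molecules at ωB97M-V/def2-TZVP//B3LYP-D3(BJ)/def2-SVP in the gas phase of path 3 lies 2.6 kcal/mol above that of path 1. Between these two, path 1 is favoured over path 3, of the paths computed.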